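A: The step is `CC(=O)[C@H:1]1[CH:2]=[N:6][CH2:3]1>>CC(=O)/[CH:1]=[CH:2]\[N:6]=[CH2:3]`. C1-C3 breaks. C1-C2 rises to a double bond, N6-C3 rises to a double bond, and C2-N6 drops to a single bond.

B: What does the reactant look like around those bonds?

A: It has a four-membered ring of C1, C2, N6 and C3, with the acetyl group on C1. The product is an open chain, with the acetyl group still on C1 and C3 as a methylene end on N6. As drawn, from left to right, this step is a four-electron ring opening of a 1-azetine.

B: Where do the geometries come from?

A: The saddle point and the minima on both sides were optimised at B3LYP-D3(BJ)/def2-SVP in gas phase. At the saddle point the acetyl carbonyl group is s-trans to the forming C1-C2 double bond. Every other level is a single point on those geometries.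

B: Then two questions are open. How high is the barrier, and how far does that number differ from level to level? And what is the reaction energy at each of them?

A: Energies are given in electronic energy at B3LYP-D3(BJ)/def2-SVP in the gas phase, unless something else is named, and a barrier is counted from the reactant at its lowest located minimum. For this ring opening the calculation finds a barrier of 28.5 kcal/mol in electronic energy above the reactant at its lowest located minimum at B3LYP-D3(BJ)/def2-SVP in the gas phase. The two sides are separated by a reaction energy in electronic energy between the separate, relaxed molecules of the two sides at B3LYP-D3(BJ)/def2-SVP in the gas phase that comes to -11.8 kcal/mol.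

B: Take the basis sets next, with the same functional. What comes out at B3LYP-D3(BJ)/6-31G(d)?

A: On those geometries the answer is a barrier of 28.3 kcal/mol in electronic energy above the reactant at its lowest located minimum at B3LYP-D3(BJ)/6-31G(d)//B3LYP-D3(BJ)/def2-SVP in the gas phase. For the two sides there is a reaction energy in electronic energy between the separate, relaxed molecules of the two sides at B3LYP-D3(BJ)/6-31G(d)//B3LYP-D3(BJ)/def2-SVP in the gas phase that comes to -10.7 kcal/mol. Going from B3LYP-D3(BJ)/def2-SVP to B3LYP-D3(BJ)/6-31G(d)//B3LYP-D3(BJ)/def2-SVP, in electronic energy in the gas phase, moves the barrier, counted from the reactant at its lowest located minimum, by 0.2 kcal/mol, which counts as about the same.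

B: And at B3LYP-D3(BJ)/def2-TZVP?

A: Here the saddle point stands at a barrier of 27.2 kcal/mol in electronic energy above the reactant at its lowest located minimum at B3LYP-D3(BJ)/def2-TZVP//B3LYP-D3(BJ)/def2-SVP in the gas phase. The ring opening comes with a reaction energy in electronic energy between the separate, relaxed molecules of the two sides at B3LYP-D3(BJ)/def2-TZVP//B3LYP-D3(BJ)/def2-SVP in the gas phase that comes to -12.3 kcal/mol. Going from B3LYP-D3(BJ)/def2-SVP to B3LYP-D3(BJ)/def2-TZVP//B3LYP-D3(BJ)/def2-SVP, in electronic energy in the gas phase, lowers the barrier, counted from the reactant at its lowest located minimum, by 1.2 kcal/mol.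

B: Now another functional on the same geometries. What does M06-2X/def2-TZVP say?

A: On the same geometries it yields a barrier of 31.7 kcal/mol in electronic energy above the reactant at its lowest located minimum at M06-2X/def2-TZVP//B3LYP-D3(BJ)/def2-SVP in the gas phase. The two sides come with a reaction energy in electronic energy between the separate, relaxed molecules of the two sides at M06-2X/def2-TZVP//B3LYP-D3(BJ)/def2-SVP in the gas phase that comes to -7.5 kcal/mol. Going from B3LYP-D3(BJ)/def2-SVP to M06-2X/def2-TZVP//B3LYP-D3(BJ)/def2-SVP, in electronic energy in the gas phase, raises the barrier, counted from the reactant at its lowest located minimum, by 3.2 kcal/mol.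

B: What about PBE0-D3(BJ)/def2-TZVP?

A: The saddle point now has a barrier of 30.5 kcal/mol in electronic energy above the reactant at its lowest located minimum at PBE0-D3(BJ)/def2-TZVP//B3LYP-D3(BJ)/def2-SVP in the gas phase. For the whole step the calculation has a reaction energy in electronic energy between the separate, relaxed molecules of the two sides at PBE0-D3(BJ)/def2-TZVP//B3LYP-D3(BJ)/def2-SVP in the gas phase that comes to -6.0 kcal/mol. Going from B3LYP-D3(BJ)/def2-SVP to PBE0-D3(BJ)/def2-TZVP//B3LYP-D3(BJ)/def2-SVP, in electronic energy in the gas phase, raises the barrier, counted from the reactant at its lowest located minimum, by 2.1 kcal/mol.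

B: And ωB97M-V/def2-TZVP?

A: On those geometries it gives a barrier of 32.4 kcal/mol in electronic energy above the reactant at its lowest located minimum at ωB97M-V/def2-TZVP//B3LYP-D3(BJ)/def2-SVP in the gas phase. The step carries a reaction energy in electronic energy between the separate, relaxed molecules of the two sides at ωB97M-V/def2-TZVP//B3LYP-D3(BJ)/def2-SVP in the gas phase that comes to -5.2 kcal/mol. Going from B3LYP-D3(BJ)/def2-SVP to ωB97M-V/def2-TZVP//B3LYP-D3(BJ)/def2-SVP, in electronic energy in the gas phase, raises the barrier, counted from the reactant at its lowest located minimum, by 3.9 kcal/mol.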